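`O=[N+]([O-])c1ccc([C:5]#[N+:8][CH2-:2])cc1.c1cc([C:9]#[CH:7])co1>>O=[N+]([O-])c1ccc([C:5]2=[N:8][CH2:2][CH:7]=[C:9]2c2ccoc2)cc1`

`O=[N+]([O-])c1ccc([C:5]#[N+:8][CH2-:2])cc1.c1coc([C:9]#[CH:7])c1>>O=[N+]([O-])c1ccc([C:5]2=[N:8][CH2:2][CH:7]=[C:9]2c2ccco2)cc1`

The two reactions drawn here belong to one class: read from left to right, each is a 1,3-dipolar cycloaddition of a nitrile ylide to an alkyne.

Same in both: the nitrile ylide, a chain of C5, N8 and C2. C5 carries a benzene ring with a nitro group opposite it, N8 has the formal plus charge, and C2 is a methylene end with the formal minus charge. The partner each time is an alkyne, C9 triple-bonded to C7. C7 carries one hydrogen and C9 carries a furan ring.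

Two bonds form, C5-C9 and C2-C7, and none breaks as drawn. C9-C7 and C5-N8 each go from triple to double.

Each product is a five-membered ring of four carbons and one nitrogen, with one carbon-nitrogen double bond and one carbon-carbon double bond. C2 is the methylene of that ring, C5 keeps the nitro-bearing benzene ring, and C9 keeps the furan.

The one change is how the furan is attached to C9. In the 3-furyl member, drawn on top, one ring carbon stands between the ring oxygen and the ring carbon bonded to C9. In the 2-furyl member, drawn beneath it, the ring carbon bonded to C9 is bonded directly to the ring oxygen. In both members the group sits right on a reacting atom, C9, which gains the C5-C9 bond.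

One set of geometries, from B3LYP-D3(BJ)/def2-SVP, serves both kinds of energy, and the harmonic frequencies come from there too; a gap is called only where it is larger than 1.0 kcal/mol; the level and the medium stay the same throughout: B3LYP-D3(BJ)/def2-SVP, in the gas phase; a barrier means, for both members, the height above the separated molecules; for the free energies every molecule counts as an ideal gas at 1 atm and 298.15 K; from two separated molecules a barrier in free energy also counts the free motion that is lost when the two move as one at the saddle point, which the electronic energy leaves out.

For the 3-furyl member the barrier in electronic energy is 3.2 kcal/mol, for the 2-furyl member it is 2.1 kcal/mol; between the two lies a gap of 1.1 kcal/mol, the 2-furyl member being the lower.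

In free energy the barrier is 17.0 kcal/mol for the 3-furyl member and 15.3 kcal/mol for the 2-furyl member; between the two lies a gap of 1.7 kcal/mol, the 2-furyl member being the lower.

The barriers move by +13.8 kcal/mol for the 3-furyl member and by +13.2 kcal/mol for the 2-furyl member between electronic energy and free energy; the gap, the 2-furyl member's barrier less the 3-furyl member's, goes from -1.1 kcal/mol to -1.7 kcal/mol: a move of 0.6 kcal/mol.

For the 136 pairs counted in this class, which 153 reactions make up, the sizes of the moves have these medians: 12.6 kcal/mol for a barrier, 0.5 kcal/mol for a gap; for eight of ten gaps the move is 1.1 kcal/mol or less; among the 99 pairs with a called gap in electronic energy the order is the same in free energy for 86, the other way round for 1 and too close to call for 12; this pair is among those counted.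

With a further pair of the class in view, the gap in electronic energy carries over to free energy as it is, within 1.1 kcal/mol in eight cases of ten; a single barrier is another matter: its median move, 12.6 kcal/mol, is at least twice the gap's, 0.5 kcal/mol; these numbers are on the change of the kind of energy alone, not on how true the harmonic treatment is.

This pair's own move of the gap, 0.6 kcal/mol, lies within the 1.1 kcal/mol of eight in ten; the 2-furyl member has the lower barrier in electronic energy and in free energy alike: the order holds.

How often such an estimate holds was counted on some computed cases of the class; for further cases it may hold less often.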